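The forecaster could see the two structures, the bonds that change, the level, the medium and what was asked; it could see no number of the calculation. The reaction as drawn is `CCC[C:1]#[N+:6][S-:8].COC(=O)[C:5]#[C:2]C(F)(F)F>>CCC[c:1]1[n:6][s:8][c:5](C(=O)OC)[c:2]1C(F)(F)F`. As drawn, from left to right, this step is a 1,3-dipolar cycloaddition of a nitrile sulfide to an alkyne. Partner A is `CCC[C:1]#[N+:6][S-:8]`, which bears C1, N6 and S8, and partner B is `COC(=O)[C:5]#[C:2]C(F)(F)F`, which bears C2 and C5.

Partner A carries a propyl group on C1, a triple bond from C1 to N6, a formal positive charge on N6 and a formal negative charge on S8. Partner B has a triple bond between C2 and C5, with the trifluoromethyl group on C2 and the ester group on C5. Two bonds form, C1-C2 and S8-C5. The product as drawn carries a five-membered ring.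

The forecaster judged partner A to be an unstable, highly reactive dipole. It reasoned that the ester and trifluoromethyl groups would deplete the alkyne, and that donation from the dipole into the alkyne would dominate. It thought partner B about the best partner such a dipole could meet. This pairing should make the step fast. The forecaster inferred its figure for the barrier from that pairing. Bonds to sulfur should be long, so S8-C5 should stand at a greater distance than C1-C2 at the transition state. The forecaster reasoned that a strongly exothermic ring closure would give an early transition state, with both new bonds still long.

The height of the step is the place to begin. Unless something else is named, an energy here is an electronic energy at PBE0-D3(BJ)/def2-TZVP on geometries from B3LYP-D3(BJ)/def2-SVP in the gas phase, and a barrier is counted from the complex of the two partners. For the step itself the calculation gives a barrier in electronic energy above the complex of the two partners at PBE0-D3(BJ)/def2-TZVP//B3LYP-D3(BJ)/def2-SVP in the gas phase that comes to 8.8 kcal/mol. The blind forecast of 10.0 kcal/mol for the barrier in electronic energy above the complex of the two partners at PBE0-D3(BJ)/def2-TZVP//B3LYP-D3(BJ)/def2-SVP in the gas phase lies 1.2 kcal/mol over the calculated value and counts as a hit. The path ends at the ring product, with a reaction energy of -86.3 kcal/mol in electronic energy between the minima at the two ends of the path at PBE0-D3(BJ)/def2-TZVP//B3LYP-D3(BJ)/def2-SVP in the gas phase.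

Next comes the geometry of the saddle point, beginning at the carbon end of the ring closure. The optimised structure has a C1-C2 distance of 2.38 Å at the transition state. The forecast of 2.35 Å for C1-C2 is 0.03 Å shorter than the calculated value and counts as a hit. For scale, the finished ring has a C1-C2 distance of 1.45 Å at the product end of the path. The sulfur end is the second contact to read. The saddle point shows an S8-C5 distance of 2.72 Å at the transition state. The forecast of 2.45 Å for S8-C5 is 0.27 Å shorter than the calculated value. Its counterpart in the finished ring is an S8-C5 distance of 1.73 Å at the product end of the path.

Reaching that geometry costs each partner energy, and the two costs can be compared. The electronic distortion energy of partner A at B3LYP-D3(BJ)/def2-SVP in the gas phase, 8.8 kcal/mol, and that of partner B, 9.3 kcal/mol, are about the same. Set against those costs is an electronic interaction energy of -19.6 kcal/mol between the two distorted partners at the transition state at B3LYP-D3(BJ)/def2-SVP in the gas phase.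

The two partners can also be read through their frontier orbitals. Partner A has the HOMO of partner A at -5.7 eV at B3LYP-D3(BJ)/def2-SVP and the LUMO of partner A at -0.2 eV at B3LYP-D3(BJ)/def2-SVP. Partner B has the HOMO of partner B at -8.4 eV at B3LYP-D3(BJ)/def2-SVP and the LUMO of partner B at -2.1 eV at B3LYP-D3(BJ)/def2-SVP. Across the two partners, the gap from the HOMO of partner A to the LUMO of partner B at B3LYP-D3(BJ)/def2-SVP, 3.6 eV, is smaller than the gap from the HOMO of partner B to the LUMO of partner A at B3LYP-D3(BJ)/def2-SVP, 8.1 eV.

Electron bookkeeping along the path is the remaining question. By bond order is meant the Wiberg bond order in the IAO basis, by charge the IAO charge, at B3LYP-D3(BJ)/def2-SVP. Partner A has given up 0.18 e of charge at the transition state, and partner B has taken up 0.18 e of charge at the transition state. Atom by atom, the path takes S8 from a charge of -0.15 e on S8 at the reactant end of the path to a charge of 0.06 e on S8 at the transition state. C2 goes from a charge of -0.07 e on C2 at the reactant end of the path to a charge of -0.14 e on C2 at the transition state. C1 shows a charge of 0.13 e on C1 at the reactant end of the path and a charge of 0.13 e on C1 at the transition state.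

The same analysis gives the state of the bonds themselves. The bond order of C1-C2 at the transition state, 0.20, and that of S8-C5, 0.21, are about the same. The bonds drawn as triple in the partners show a bond order of 2.24 for C1-N6 at the transition state and a bond order of 2.51 for C2-C5. Along the path the bonds change in one stage. Counted as progress, C1-C2 stands at 16% of its change in bond order at the transition state, and S8-C5 stands at 17% of its change in bond order. On average the two forming bonds stand at 17% of their change in bond order. At the transition state, S8-C5 and C1-C2 are about equally far along. The blind forecast that the transition state would be early holds: this is an early transition state.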